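`C[NH:3]O.C=[CH:1][C:5](N)=O`

Which of H3-C1, N3-C5, N3-H3 and C5-C1 have to be made and which have to be broken in `C[NH:3]O.C=[CH:1][C:5](N)=O>>C[N:3](O)[C:5](N)=O.C=[CH2:1]`? The bonds that change in this step: a carbon-hydrogen bond forms, a carbon-nitrogen bond forms, a carbon-carbon bond breaks and a hydrogen-nitrogen bond breaks; the members of its class, steps that start from two molecules, drawn from a public data set and recomputed here, share this pattern. Of a structure only the changing bonds, and which of them have an atom in common, decide on membership; 10 non-hydrogen atoms is the largest member's size.

What do you have on the left? One partner, `C[NH:3]O`, is a hydroxylamine: N3 bears a methyl group, a hydroxyl group and H3. The other, `C=[CH:1][C:5](N)=O`, is acrylamide: C5 is the carbonyl carbon of a primary amide, with its oxygen and an amino group, and its third neighbour is C1, the inner carbon of a vinyl group. Now read the labels across the arrow. H3 leaves N3, where N3-H3 breaks, and arrives on C1, where H3-C1 forms. C5-C1 breaks and N3-C5 forms in the same step. Where do the reacting atoms stand at the saddle point? In a ring of four atoms: N3, H3, C1 and C5. What comes out? You get `C[N:3](O)[C:5](N)=O`, a urea in which C5 now bears N3 in place of C1, and `C=[CH2:1]`, ethylene, in which C1 now bears the former H3 in place of C5.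

Both barriers are electronic energies in the gas phase, counted from the separated molecules, on geometries from B3LYP-D3(BJ)/def2-SVP. 67.3 kcal/mol at M06-2X/def2-TZVP, 67.5 kcal/mol at ωB97M-V/def2-TZVP: this step's barrier moves by +0.2 kcal/mol between the two. Of its class 90 steps are computed alike: for them that move has a median of +0.6 kcal/mol, and eight of ten lie between +0.1 kcal/mol and +1.1 kcal/mol: this step lies inside that span. For a next step of this class computed alike, add the class's median to its barrier at M06-2X/def2-TZVP and allow 0.5 kcal/mol either way for the barrier at ωB97M-V/def2-TZVP: of the steps counted, eight of ten or more bear that out. This step's own barriers, 67.3 kcal/mol at M06-2X/def2-TZVP and 67.5 kcal/mol at ωB97M-V/def2-TZVP, differ by 0.2 kcal/mol; adding the median gives 67.9 kcal/mol and leaves 0.4 kcal/mol: within the allowance; here the barrier at M06-2X/def2-TZVP taken as it is lies nearer than the sum. This step is itself among the 90 steps counted.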